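The reactant end of the path holds the left side of `C[C:1]1=[C:9](C(=O)C(F)(F)F)[C@@H:7]2CC[C@H:4]1[C:6]2=[O:5]>>C[C:1]1=[CH:4]CC[CH:7]=[C:9]1C(=O)C(F)(F)F.[C-:6]#[O+:5]`. The reactant is a bridged bicyclic ketone. A six-membered carbocycle runs through C1, C9, C7, two methylene carbons and C4, and the carbonyl carbon C6, which carries O5, spans the ring as a one-atom bridge between C7 and C4. C1 bears a methyl group and C9 a trifluoroacetyl group, and the ring's only carbon-carbon double bond joins C1 to C9. The step drawn here, read from left to right, is a cheletropic loss of carbon monoxide from a cyclic ketone to a diene.

Reading the two sides against each other gives the bond changes. Two bonds break, C7-C6 and C4-C6, and both of them end on the bridge carbon. C6 leaves with O5, and C6-O5 is the triple bond of carbon monoxide on the right-hand side. C7-C9 rises to a double bond, C1-C4 rises to a double bond, and C9-C1 drops to a single bond. The six-membered ring stays closed, with the methyl group on C1 and the trifluoroacetyl group on C9. What is open is the height of the barrier, the place of the transition state on the path, and the way the two breaking bonds share out their change.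

Energies are given in electronic energy at B3LYP-D3(BJ)/def2-SVP in the gas phase, unless something else is named, and a barrier is counted from the minimum at the reactant end of the path. The bond orders are of Wiberg's kind, in the IAO basis.

How far do C7 and C4 stand from C6 on the climb? At 51% of the stretch of the path in which the bonds change the electronic energy at B3LYP-D3(BJ)/def2-SVP in the gas phase is 35.0 kcal/mol above the minimum at the reactant end of the path, with C7-C6 at 1.88 Å (bond order 0.57), C4-C6 at 2.30 Å (0.31). Where on the path does the transition state lie? The transition state comes at 57% of the stretch of the path in which the bonds change, and judged by how far the bond changes have come, the transition state is late. The climb to this transition state comes out as a barrier of 35.6 kcal/mol in electronic energy above the minimum at the reactant end of the path at B3LYP-D3(BJ)/def2-SVP in the gas phase. Beside it stands a barrier of 38.3 kcal/mol in electronic energy above the minimum at the reactant end of the path at ωB97M-V/def2-TZVP//B3LYP-D3(BJ)/def2-SVP in the gas phase.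

Does an intermediate interrupt the path? The path runs in one stage. Do C7-C6 and C4-C6 break together or one after the other? Along the path C7-C6 lags behind C4-C6. C4-C6 reaches half of its change at 37% of the stretch of the path in which the bonds change, and C7-C6 reaches half of its change at 57% of that stretch.

The bonds to watch at C6 are again C7-C6 and C4-C6: at 75% of the stretch of the path in which the bonds change the electronic energy at B3LYP-D3(BJ)/def2-SVP in the gas phase is 31.2 kcal/mol above the minimum at the reactant end of the path, with C7-C6 at 2.22 Å (bond order 0.21), C4-C6 at 2.51 Å (0.12). The point at 75% of that stretch is not the path's end: its energy stands 19.6 kcal/mol above the minimum at the product end of the path. The step has a reaction energy in electronic energy between the minima at the two ends of the path at B3LYP-D3(BJ)/def2-SVP in the gas phase that comes to 11.6 kcal/mol.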